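Look at what sits on the two end atoms in `C/[CH:7]=[CH:5]/[CH-:1][N+:8]#[C:2]c1ccc(Br)cc1>>C[C@@H:7]1[CH:5]=[CH:1][N:8]=[C:2]1c1ccc(Br)cc1`: C7 carries a methyl group and one hydrogen, and C2 carries a bromophenyl group. As drawn, from left to right, this step is a 1,5-electrocyclisation of a C-vinyl nitrile ylide. What lies between those two ends? On the left you have an open chain: C7 is double-bonded to C5, and C5 is single-bonded to C1. C1 bears one hydrogen and the formal negative charge, N8 bears the formal positive charge, and the carbon-nitrogen triple bond ends at C2. Which bond has to be made? C2-C7 forms, and it is the one bond the drawing marks as new. C5-C7 drops to a single bond, and C1-C5 rises to a double bond. What is new on the right? You get a ring of five atoms, in which the carbon-nitrogen triple bond of the chain has become a double bond. C7 is a drawn stereocentre bearing the methyl group and its hydrogen, and both formal charges are gone. Both barriers count from the reactant at its lowest located minimum, at B3LYP-D3(BJ)/def2-SVP in the gas phase, with geometries and harmonic frequencies of that level; in this class one molecule passes through the saddle point. Zero-point energy is what a molecule's vibrations keep at absolute zero; a barrier takes in its change from starting point to saddle point. A correction of -0.2 kcal/mol leads from this step's barrier of 12.0 kcal/mol in electronic energy to 11.8 kcal/mol with zero-point energy. In the 145 steps counted for this class the median correction is -0.4 kcal/mol, four in five from -0.6 kcal/mol to -0.2 kcal/mol; this step's correction lies at the upper end of that range. Expect a further step's barrier with zero-point energy to be its electronic barrier less 0.4 kcal/mol, with a margin of 0.2 kcal/mol, as in at least four of five counted steps of the class. For this step the median correction gives 11.6 kcal/mol, the computed barrier 11.8 kcal/mol: a gap of 0.2 kcal/mol, inside the margin.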